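A: The problem: `[H]/N=[C:1]([CH:5]=O)/[C:2](C)=[N:4]\O>>C[C:2]([N:4](O)[CH:5]=O)=[C:1]=N`. How high is the barrier of this step, and what is its reaction energy? The level is B3LYP-D3/TZVP in the gas phase and the energies are given in electronic energy, unless something else is named; a barrier is counted from the reactant as the data set optimised it on its own. The energies are the RGD1 data set's own, at B3LYP-D3/TZVP; the set assigned the saddle point to this reaction with a trained classifier and reports no path followed from it at a DFT level; bond orders and charges are ours, at B3LYP-D3(BJ)/def2-SVP on the data set's geometries.

B: Read the reactant to me before any number.

A: C1 is an imine carbon. It bears the formyl carbon C5 and is singly bonded to C2. C2 bears a methyl group and is doubly bonded to the oxime nitrogen N4, which bears a hydroxyl group.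

B: And the product?

A: The formyl group now sits on N4, next to the hydroxyl group. So C5-N4 forms and C1-C5 breaks. C2-N4 drops to a single bond, and C2-C1 rises to a double bond, which leaves C1 doubly bonded on both sides.

B: Then the formyl group changes its neighbour while C2 stays where it is. Which atoms make up the reacting ring?

A: C1, C2, N4 and C5, a ring of four atoms.

B: How close does C5 stand to each of its two partners at the saddle point?

A: The calculation gives C5-N4 at 2.06 Å and C1-C5 at 2.18 Å at the transition state.

B: Lengths alone say nothing about shares of bonding. What do you use for that?

A: A word on the scheme: the bond orders are of Wiberg's kind, in the IAO basis and the charges are IAO charges, at B3LYP-D3(BJ)/def2-SVP on the data set's geometries. For the formyl carbon the calculation gives a C5-N4 bond order of 0.33 at the transition state and a C1-C5 bond order of 0.27.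

B: And the two bonds of the backbone?

A: There the calculation gives a C2-C1 bond order of 1.24 and a C2-N4 bond order of 1.19.

B: How far has each bond to C5 come, counted against its whole change?

A: On that, C5-N4 has made 27% of its change in bond order, and C1-C5 has made 73% of its change in bond order.

B: Which of the two is further along, in words?

A: At the transition state, C5-N4 is less advanced than C1-C5.

B: Where does that place the saddle point between the two sides?

A: On average, the two forming and breaking bonds have made 50% of their change in bond order on average at the transition state, and the transition state is central.

B: Does the formyl carbon carry charge there?

A: The calculation gives 0.24 e on C5 at the transition state, with -0.21 e on N4 and 0.11 e on C1.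

B: Now the height of the climb.

A: The calculation gives a barrier of 65.6 kcal/mol in electronic energy at B3LYP-D3/TZVP in the gas phase (above the reactant as the data set optimised it on its own).

B: And the balance between the two sides?

A: For that the calculation gives a reaction energy of 8.8 kcal/mol in electronic energy at B3LYP-D3/TZVP in the gas phase (between the molecules of the two sides, each as the data set optimised it on its own).

B: What does the way back cost?

A: The calculation gives a 56.8 kcal/mol reverse barrier in electronic energy at B3LYP-D3/TZVP in the gas phase (above the product as the data set optimised it on its own).

Answer: a barrier of 65.6 kcal/mol in electronic energy at B3LYP-D3/TZVP in the gas phase (above the reactant as the data set optimised it on its own); a reaction energy of 8.8 kcal/mol in electronic energy at B3LYP-D3/TZVP in the gas phase (between the molecules of the two sides, each as the data set optimised it on its own).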